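On seeing the reactant `O=C1OC[C@@H]1O` and the product `O=CCC(=O)O`, the forecaster thought of the many bonds that have to change within one small molecule. The labelled reaction is `O=[C:1]1[O:8][CH2:4][C@@H:6]1[OH:2]>>O=[C:1]([OH:2])[CH2:6][CH:4]=[O:8]`. Read off the drawn structures, the reactant is a four-membered ring made of C1, O8, C4 and C6, with a hydroxyl group on C6 and a carbonyl oxygen on C1. In the product the ring is gone. O8-C1 breaks, O2-C6 breaks and C4-H4 breaks, while O2-C1 forms and C6-H4 forms. C4-O8 rises to a double bond, so the product carries an aldehyde group at C4 and a carboxylic acid group at C1.

The forecaster reasoned that so many bond changes, with two shifts to neighbouring atoms through tight arrangements, should make the barrier high. It reasoned further that neither a catalyst nor a solvent would be present to stabilise the charge separation expected as the ring opens. The forecaster assumed that the opening of the ring and the kind of density functional would take something off the barrier. On the geometry, the forecaster pictured the hydroxyl oxygen bridging between C6 and C1, and it expected O2-C6 to be markedly stretched at the transition state. The forecaster thought that the departure of O2 would leave C6 short of electrons, and that this would draw H4 over from C4. The hydrogen shift was expected to be only partly under way, with C4-H4 lengthened only a little. The forecaster judged the transition state to be early, since it expected a product well below the reactant and a hydrogen that would remain close to its origin.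

The data set of Grambow, Pattanaik and Green reports no path followed down from this saddle point; it checked that the motion of the imaginary mode fits the bonds that change. The saddle point and the energies at B97-D3/def2-mSVP are the set's: electronic energies in the gas phase, each side as the set optimised it. Ours, at B3LYP-D3(BJ)/def2-SVP on the set's geometries, are the bond orders (Wiberg, IAO basis), the IAO charges and any energy named at that level.

At the saddle point the reacting atoms form a ring of six atoms, and the optimised structure has a single imaginary frequency of 710i cm-1. The bond that carries the hydroxyl group comes next. The calculation puts O2-C6 at 1.41 Å in the reactant, and the saddle point shows O2-C6 at 2.03 Å at the transition state. On this distance: the forecast of 1.90 Å for O2-C6 is 0.13 Å shorter than the calculated value and counts as a hit. The bond from C4 to the shifting hydrogen is C4-H4 at 1.09 Å in the reactant, which stands beside C4-H4 at 1.20 Å at the transition state. The forecast of 1.22 Å for C4-H4 is 0.02 Å longer than the calculated value and counts as a hit. The other end of the hydrogen shift shows C6-H4 at 1.71 Å, and the ring bond and the new acyl bond show O8-C1 at 1.88 Å and O2-C1 at 1.55 Å.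

The bond orders say how far each bond has come. For the three bonds among the heavy atoms: O2-C6 has made 67% of its change in bond order, O2-C1 has made 63% of its change in bond order, and O8-C1 has made 60% of its change in bond order. For the two bonds to H4: C4-H4 has made 30% of its change in bond order, and C6-H4 has made 21% of its change in bond order. Between the two groups, at the transition state, C4-H4 is less advanced than O2-C6, and at the transition state, C6-H4 is less advanced than O2-C1. Over all five bonds, on average the several forming and breaking bonds stand at 48% of their change in bond order at the transition state. As to where the saddle point lies between the two sides, the blind forecast that the transition state would be early does not hold: the saddle point is central.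

The energies remain. The product side gives a reaction energy that comes to -21.9 kcal/mol. For the back reaction the calculation finds a 103.1 kcal/mol reverse barrier above the product. In the forward direction the saddle point stands for an 81.2 kcal/mol barrier above the reactant. Against this height, the blind forecast of 68.0 kcal/mol for the barrier lies 13.2 kcal/mol under the calculated value.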